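`c1ccc([N+:9](=[CH2:6])[O-:7])cc1.[CH:2]#[CH:4]`

When the group on N9 is changed in the ring closure of these four molecules with acetylene, which other computed quantity changes from member to member along with the barrier?

The one position that varies is the group on N9, and four groups are tried there: phenyl, cyclopropyl, (methoxycarbonyl)methyl and ethyl. Take the phenyl member as drawn, `c1ccc([N+:9](=[CH2:6])[O-:7])cc1.[CH:2]#[CH:4]>>c1ccc([N:9]2[CH2:6][CH:2]=[CH:4][O:7]2)cc1`. Its reactants are `C=[N+]([O-])c1ccccc1` and acetylene, `C#C`, and its product is `C1=CON(c2ccccc2)C1`. The other three members read, in the same labels, `C1CC1[N+:9](=[CH2:6])[O-:7].[CH:2]#[CH:4]>>C1CC1[N:9]1[CH2:6][CH:2]=[CH:4][O:7]1`, `COC(=O)C[N+:9](=[CH2:6])[O-:7].[CH:2]#[CH:4]>>COC(=O)C[N:9]1[CH2:6][CH:2]=[CH:4][O:7]1` and `CC[N+:9](=[CH2:6])[O-:7].[CH:2]#[CH:4]>>CC[N:9]1[CH2:6][CH:2]=[CH:4][O:7]1`.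

All four share one reacting core. In each reactant N9 carries a formal positive charge, O7 a formal negative charge, and C6 is a methylene end joined to N9 by a double bond. Acetylene brings C2 and C4, joined by a triple bond. Two bonds form: C6-C2 joins the methylene end to one acetylene carbon, and O7-C4 joins the oxygen to the other. C6-N9 drops to a single bond. C2-C4, drawn triple in acetylene, is drawn double in the product, where the formal charges are gone. In every member the reacting atoms form a ring of five atoms at the transition state: N9, C6, C2, C4 and O7.

What differs lies outside that ring and touches it at one atom. The varied group is bonded directly to N9, and N9 stands next to both C6 and O7. In the product, each acetylene carbon is two bonds from N9. The bonds that form are the same in all four members, and only the group on N9 changes.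

As drawn, the members fall into two pairs by the atom attached to N9. In the phenyl member and the cyclopropyl member that atom is a ring carbon, in a ring of six carbons for phenyl and a ring of three carbons for cyclopropyl. In the (methoxycarbonyl)methyl member and the ethyl member it is a methylene carbon of an open chain. That methylene carbon carries an ester group in (methoxycarbonyl)methyl and a methyl group in ethyl.

Several things are open. How high is each barrier? Does the reaction energy change along with it? How far have the two new bonds come at the transition state, and how evenly? What charge sits on a reacting atom, and how long are the two forming distances in each member?

The energies need their convention. What follows is electronic energy at ωB97M-V/def2-TZVP on geometries from B3LYP-D3(BJ)/def2-SVP in the gas phase, with each barrier counted from the separated molecules, wherever nothing else is named.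

The height of the barrier comes next. In the calculation, in rising order of the barrier in electronic energy above the separated molecules at ωB97M-V/def2-TZVP//B3LYP-D3(BJ)/def2-SVP in the gas phase: the phenyl member, 10.2 kcal/mol; the (methoxycarbonyl)methyl member, 11.3 kcal/mol; the ethyl member, 13.5 kcal/mol, and the cyclopropyl member, 13.8 kcal/mol, about the same. Between these four values lies a range of 3.6 kcal/mol between the lowest and the highest value of the barrier in electronic energy above the separated molecules at ωB97M-V/def2-TZVP//B3LYP-D3(BJ)/def2-SVP in the gas phase in the series. Beside it stands a range of 4.0 kcal/mol between the lowest and the highest value of the barrier in electronic energy above the separated molecules at B3LYP-D3(BJ)/def2-SVP in the gas phase in the series.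

Now the energy of the whole step, from the reactants to the ring. For the four ring closures, in rising order of the reaction energy in electronic energy between the separate, relaxed molecules of the two sides at ωB97M-V/def2-TZVP//B3LYP-D3(BJ)/def2-SVP in the gas phase: the phenyl member, -53.9 kcal/mol, and the (methoxycarbonyl)methyl member, -53.5 kcal/mol, about the same; the cyclopropyl member, -51.6 kcal/mol, and the ethyl member, -51.1 kcal/mol, about the same.

Does the reaction energy go along with the barrier here?

Among the four members, in every pair that differs in both, the lower barrier in electronic energy above the separated molecules at ωB97M-V/def2-TZVP//B3LYP-D3(BJ)/def2-SVP in the gas phase goes with the lower reaction energy between the separate, relaxed molecules of the two sides; in one further pair the barrier differs though the reaction energy does not.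

The next place to look is the transition state itself.

Bond orders are Wiberg bond orders in the IAO basis and charges are IAO charges, at B3LYP-D3(BJ)/def2-SVP.

How far have the two forming bonds come at that point? In the calculation, the transition state is early in all four members. On average the two forming bonds stand at 28% of their change in bond order at the transition state of the phenyl member, and on average the two forming bonds stand at 32% of their change in bond order at the transition state of the cyclopropyl member. Likewise, on average the two forming bonds stand at 30% of their change in bond order at the transition state of the (methoxycarbonyl)methyl member, and on average the two forming bonds stand at 32% of their change in bond order at the transition state of the ethyl member.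

How evenly do the two bonds change in each structure? The optimised structures carry a synchronicity of 0.86 at the transition state of the phenyl member and a synchronicity of 0.86 at the transition state of the cyclopropyl member. The remaining two carry a synchronicity of 0.89 at the transition state of the (methoxycarbonyl)methyl member and a synchronicity of 0.89 at the transition state of the ethyl member.

Charge is the next quantity, taken at one atom across the members. C2 is the acetylene carbon that is bonded to C6 in the product. The calculation places -0.24 e on C2 at the transition state of the phenyl member and -0.24 e on C2 at the transition state of the cyclopropyl member. The remaining two structures carry -0.25 e on C2 at the transition state of the (methoxycarbonyl)methyl member and -0.26 e on C2 at the transition state of the ethyl member.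

That leaves the geometry of the new ring, where each member has two forming distances to report. The saddle points show 2.21 Å for C6-C2 and 2.18 Å for O7-C4 at the transition state of the phenyl member, and 2.15 Å for C6-C2 and 2.15 Å for O7-C4 at the transition state of the cyclopropyl member. The remaining two show 2.20 Å for C6-C2 and 2.15 Å for O7-C4 at the transition state of the (methoxycarbonyl)methyl member, and 2.17 Å for C6-C2 and 2.12 Å for O7-C4 at the transition state of the ethyl member.

And the C6-C2 distance at the transition state: does it go along with the barrier?

Among the four members, in every pair that differs in both, the lower barrier in electronic energy above the separated molecules at ωB97M-V/def2-TZVP//B3LYP-D3(BJ)/def2-SVP in the gas phase goes with the longer C6-C2 distance at the transition state; in two further pairs the barrier differs though that distance does not.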